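Question: for the shift of the amino group in `C[C@@H:9]([CH:6]=[C:1](O)O)[NH2:4]>>C/[CH:9]=[CH:6]/[C:1](O)(O)[NH2:4]`, how high is the barrier, how long are the two changing bonds to nitrogen at the saddle point, and where does the saddle point stand between the two sides?

The forecaster could see the two drawn structures, the list of bonds that change, and the level and medium of the calculation; it could see no number. In the reactant `C[C@@H:9]([CH:6]=[C:1](O)O)[NH2:4]` the nitrogen N4 is bonded to C9, which also bears a methyl group, and C1 bears two hydroxyl groups. In the product `C/[CH:9]=[CH:6]/[C:1](O)(O)[NH2:4]` the nitrogen sits on C1 beside the two hydroxyl groups. Between the two pictures C1-N4 forms and C9-N4 breaks. C1-C6 drops to a single bond, and C9-C6 rises to a double bond. The reacting atoms C1, C6, C9 and N4 form a ring of four atoms at the transition state.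

The forecaster reasoned that a shift of nitrogen over three carbons in one act would be costly, with nitrogen bridging both termini at once. It expected cation-like character on the carbon fragment and amide-like character on nitrogen. The forecaster thought that the two hydroxyl groups on C1 would support positive charge there, and that the methyl group on C9 would help the other terminus. It also expected the lone pair on nitrogen to steady the bridged arrangement. The barrier should therefore, in the forecaster's view, lie above that of a polar addition and below that of an unsubstituted allyl shift. For the geometry, the forecaster pictured nitrogen about equally distant from both termini, with both partial bonds expected to be long. It reasoned that C1 would take up positive charge more readily than C9, so that C9-N4 could be somewhat shorter than C1-N4. The transition state as a whole was expected to be central.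

Now the geometry of the saddle point, where the calculation gives 1.59 Å for C1-N4 and 1.77 Å for C9-N4 at the transition state. On what the electronic measures mean: the bond orders are of Wiberg's kind, in the IAO basis and the charges are IAO charges, at B3LYP-D3(BJ)/def2-SVP on the data set's geometries. On how far each bond to nitrogen has changed: C1-N4 stands at 78% of its change in bond order at the transition state, and C9-N4 stands at 35% of its change in bond order. The calculation puts a charge of 0.50 e on C1 and a charge of -0.38 e on N4.

The energies need a convention: barriers are counted from the reactant as the data set optimised it on its own; unless something else is named they are given in electronic energy, in the gas phase, at B3LYP-D3/TZVP. The RGD1 data set reports no path followed from this saddle point at a DFT level; it assigned the saddle point to this reaction with a trained classifier; the energies, at B3LYP-D3/TZVP, are the set's own, and the bond orders and charges are ours, at B3LYP-D3(BJ)/def2-SVP on the set's geometries. For the forward direction the calculation gives a barrier of 61.7 kcal/mol in electronic energy at B3LYP-D3/TZVP in the gas phase (above the reactant as the data set optimised it on its own). Between the two sides it gives a -5.4 kcal/mol reaction energy in electronic energy at B3LYP-D3/TZVP in the gas phase (between the molecules of the two sides, each as the data set optimised it on its own). For the back reaction it gives a reverse barrier in electronic energy at B3LYP-D3/TZVP in the gas phase (above the product as the data set optimised it on its own) that comes to 67.1 kcal/mol.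

The verdicts come item by item. On the barrier: the blind forecast of 47.0 kcal/mol for the barrier in electronic energy at B3LYP-D3/TZVP in the gas phase (above the reactant as the data set optimised it on its own) lies 14.7 kcal/mol under the calculated value. On the forming bond: the blind forecast of 2.10 Å for C1-N4 at the transition state is 0.51 Å longer than the calculated value. On the breaking bond: the forecast of 2.00 Å for C9-N4 is 0.23 Å longer than the calculated value. On the position of the saddle point: the blind forecast that the transition state would be central holds: this is a central transition state.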